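Look at what is drawn: `c1ccc(/[N:5]=[CH:1]/[O:9][c:3]2ccccc2)cc1>>c1ccc([N:5]([CH:1]=[O:9])[c:3]2ccccc2)cc1`. On the left, C3 is a ring carbon of a phenyl group and sits on O9. O9 sits on C1, which bears one hydrogen and is joined to N5 by a double bond. N5 carries the other phenyl group. On the right, both phenyl groups sit on N5, and C1 carries O9 as a carbonyl oxygen. C3-N5 forms and C3-O9 breaks, so a phenyl group moves from oxygen to nitrogen. O9-C1 rises to a double bond and C1-N5 drops to a single bond.

As drawn, from left to right, this step is a Chapman rearrangement.

From the structures alone, one would expect N5 to attack C3 within a tight ring of C1, N5, C3 and O9. The forecaster reasoned that such an attack on an unactivated ring carbon would be costly. It concluded that the barrier would stay demanding even with a product that should be the more stable side. The forecaster argued that C3 should be unable to shed O9 without help from N5, and it concluded that C3-N5 would change before C3-O9. The forecaster thought that both bonds would have changed substantially at the saddle point, and it judged that the transition state would be central. The forecaster assumed that the ring would couple the two changes closely, and it expected a single continuous stage.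

Now for the path itself. For the energies that follow, barriers are counted from the minimum at the reactant end of the path; unless something else is named they are given in electronic energy, in the gas phase, at B3LYP-D3(BJ)/def2-SVP. By bond order is meant the Wiberg bond order in the IAO basis, by charge the IAO charge.

Take C3-N5 and C3-O9 as the bonds to watch. At 23% of the stretch of the path in which the bonds change the electronic energy at B3LYP-D3(BJ)/def2-SVP in the gas phase is 35.2 kcal/mol above the minimum at the reactant end of the path, with C3-N5 at 2.07 Å (bond order 0.19), C3-O9 at 1.59 Å (0.78).

Where does the transition state lie? The transition state comes at 44% of the stretch of the path in which the bonds change. The blind forecast that the transition state would be central holds: judged by how far the bond changes have come, the transition state is central.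

How high is the saddle point? The calculation gives a barrier in electronic energy above the minimum at the reactant end of the path at B3LYP-D3(BJ)/def2-SVP in the gas phase that comes to 44.4 kcal/mol. Beside it stands a barrier in electronic energy above the minimum at the reactant end of the path at ωB97M-V/def2-TZVP//B3LYP-D3(BJ)/def2-SVP in the gas phase that comes to 46.0 kcal/mol. The blind forecast of 40.0 kcal/mol for the barrier in electronic energy above the minimum at the reactant end of the path at B3LYP-D3(BJ)/def2-SVP in the gas phase was 4.4 kcal/mol too low.

Do the two bonds change together or one after the other? C3-O9 reaches half of its change at 45% of the stretch of the path in which the bonds change, and C3-N5 reaches half of its change at 47% of that stretch. At the transition state, C3-O9 and C3-N5 are about equally far along. Concerning the sequence, the blind forecast that C3-N5 would change before C3-O9 along the path stays open: the calculation does not settle it. As for the shape of the path, the forecast that the path would run in one stage holds: the path runs in one stage.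

Past the saddle point, the bonds to read are again C3-N5 and C3-O9. At 96% of the stretch of the path in which the bonds change the electronic energy at B3LYP-D3(BJ)/def2-SVP in the gas phase is 4.7 kcal/mol above the minimum at the reactant end of the path, with C3-N5 at 1.53 Å (bond order 0.93), C3-O9 at 2.31 Å (0.03).

At 96% of that stretch the path is not yet at its end: the energy there lies 22.7 kcal/mol above the minimum at the product end of the path. Overall the step has a reaction energy of -18.0 kcal/mol in electronic energy between the minima at the two ends of the path at B3LYP-D3(BJ)/def2-SVP in the gas phase.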